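We begin with the ring of five reacting atoms at the saddle point of `C/[CH:1]=[NH+:2]\[O-:4].C[CH2:9]C>>C[CH:1]([NH:2][OH:4])[CH:9](C)C`. Running round it, we pass C1, N2, O4, H9 and C9, and then return to C1.

Let us read the two molecules off the board. In `C/[CH:1]=[NH+:2]\[O-:4]`, a methyl group stands on C1, C1 is double-bonded to N2, N2 carries a positive formal charge and O4 a negative one. In `C[CH2:9]C`, the central carbon C9 bears two methyl groups, and H9 is one of its hydrogens. Reading across the arrow, we see that C9-H9 breaks, O4-H9 forms as a new bond, C1-C9 forms as a new bond, and C1-N2 drops to a single bond. In the product, the former H9 stands on O4 and C9 stands on C1.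

We work from one set of structures: the saddle point and the minima on both sides are optimised at B3LYP-D3(BJ)/def2-SVP, and every other level here is a single point on those geometries. How high is this saddle point? And how far does that number differ from level to level?

Barriers are counted from the separated molecules; unless something else is named they are given in electronic energy, in the gas phase, at B3LYP-D3(BJ)/def2-SVP. For the optimised saddle point, the calculation finds a 43.3 kcal/mol barrier in electronic energy above the separated molecules at B3LYP-D3(BJ)/def2-SVP in the gas phase. One single point on those structures yields a 46.8 kcal/mol barrier in electronic energy above the separated molecules at M06-2X/def2-TZVP//B3LYP-D3(BJ)/def2-SVP in the gas phase. The second single point yields a 46.6 kcal/mol barrier in electronic energy above the separated molecules at ωB97M-V/def2-TZVP//B3LYP-D3(BJ)/def2-SVP in the gas phase.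

Now, what separates each single point from the level of the geometry? Set against B3LYP-D3(BJ)/def2-SVP, M06-2X/def2-TZVP//B3LYP-D3(BJ)/def2-SVP raises the barrier, counted from the separated molecules, by 3.5 kcal/mol, both in electronic energy in the gas phase. For the second single point, the answer has the same form: set against B3LYP-D3(BJ)/def2-SVP, ωB97M-V/def2-TZVP//B3LYP-D3(BJ)/def2-SVP raises the barrier, counted from the separated molecules, by 3.3 kcal/mol, both in electronic energy in the gas phase.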